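`FC(F)[C:5]#[N+:7][S-:4].CO[C:1]1=[CH:2]CCCC1=O>>CO[C@@:1]12C(=O)CCC[C@@H:2]1[S:4][N:7]=[C:5]2C(F)F`

`[CH:5]#[N+:7][S-:4].CO[C:1]1=[CH:2]CCCC1=O>>CO[C@:1]12C(=O)CCC[C@H:2]1[S:4][N:7]=[CH:5]2`

Each of the two reactions drawn here, read from left to right, is a 1,3-dipolar cycloaddition of a nitrile sulfide to an alkene.

The difluoromethyl member and the hydrogen member use one and the same alkene partner: a six-membered carbon ring with a ketone, whose neighbouring ring carbon C1 carries a methoxy group and is double-bonded to C2, which carries one hydrogen. Three methylene groups complete the ring between C2 and the ketone carbon. The nitrile sulfide is a chain of three atoms, C5, N7 and S4, with C5 triply bonded to N7, a formal positive charge on N7 and a formal negative charge on S4.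

In each reaction two bonds form: C5-C1 and S4-C2. No bond breaks as drawn. C1-C2 drops to a single bond, and C5-N7, triple in the reactant, is drawn double in the product.

One group separates the two members, and it sits on C5, an atom that gains a bond in the reaction: the difluoromethyl member carries a difluoromethyl group there, the hydrogen member a hydrogen.

Each product has a five-membered ring made of C1, C2, S4, N7 and C5, fused to the six-membered ring along C1-C2. The methoxy group stays on C1, beside the ketone. C2 keeps its hydrogen and now bears S4. C5 keeps its group, difluoromethyl in the product of the difluoromethyl member and hydrogen in the product of the hydrogen member.

Which barrier is the lower is said only for gaps over 1.0 kcal/mol; electronic energy and the level B3LYP-D3(BJ)/def2-SVP hold for every barrier here; both media are asked on one set of geometries, optimised in the gas phase; for either member a barrier is the height above the separated molecules.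

In the gas phase the barrier is 2.2 kcal/mol for the difluoromethyl member and 5.0 kcal/mol for the hydrogen member, a gap of 2.8 kcal/mol with the difluoromethyl member as the lower.

In a conductor-like polarizable continuum model of toluene one finds a barrier of 4.9 kcal/mol for the difluoromethyl member and of 7.6 kcal/mol for the hydrogen member; between the two lies a gap of 2.7 kcal/mol, the difluoromethyl member being the lower.

The barriers move by +2.7 kcal/mol for the difluoromethyl member and by +2.6 kcal/mol for the hydrogen member between the gas phase and the conductor-like model of toluene; taken as the hydrogen member's barrier less the difluoromethyl member's, the gap is +2.8 kcal/mol in the gas phase and +2.7 kcal/mol in the conductor-like model of toluene, a move of 0.1 kcal/mol.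

Among 522 counted pairs that 364 reactions of the class form, a barrier's move has a median size of 1.5 kcal/mol, a gap's move one of 0.3 kcal/mol, and eight of ten gaps move by no more than 0.6 kcal/mol; where the gap is called in the gas phase, in 284 pairs, the order holds in the conductor-like model of toluene in 258, turns in none and is too close to call in 26; this pair is one of those counted.

Should a further pair of this class come up, carry the gap over from the gas phase to the conductor-like model of toluene unchanged and allow 0.6 kcal/mol, which covers eight cases of ten; a single barrier is another matter: its median move, 1.5 kcal/mol, is at least twice the gap's, 0.3 kcal/mol; these numbers are on the change of medium alone, not on how true the continuum model is.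

The gap of this pair moves by 0.1 kcal/mol, which lies within the 0.6 kcal/mol of eight in ten; the difluoromethyl member has the lower barrier in the gas phase and in the conductor-like model of toluene alike: the order holds.

How often such an estimate holds was counted on some computed cases of the class; for further cases it may hold less often.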